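Start at the reactant end, with every bond still as drawn. The reactant is `C[c:8]1[nH][c:5](=O)[n:1](O)[c:9]1O`, a five-membered ring. Going round it, N1 is bonded to C5, C5 to the ring nitrogen that carries a hydrogen, that nitrogen to C8, C8 to C9, and C9 closes the ring at N1. C5 is the carbonyl carbon. N1 and C9 each carry a hydroxyl group, and C8 carries the methyl group.

The product is `C[C@@:8]1(/[C:9](O)=[N:1]/O)N[C:5]1=O`. Here the ring has three atoms: C8, the nitrogen with its hydrogen, and C5, which keeps its carbonyl oxygen. C9 and N1 now hang outside the ring as a side chain on C8, each still with its hydroxyl group.

Reading one drawing against the other, two bonds matter. N1-C5 breaks, which opens the five-membered ring. C5-C8 forms, which closes the three-membered one. The reacting atoms N1, C5, C8 and C9 make up a ring of four atoms at the transition state.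

That leaves three things open. Do the two bonds change at once or in turn? Where on the path does the transition state lie? How high is the climb?

Two conventions are needed for what comes next. For the energies, unless something else is named, an energy here is an electronic energy at B3LYP-D3(BJ)/def2-SVP in the gas phase, and a barrier is counted from the minimum at the reactant end of the path. For the bonds, the charges are IAO charges and the bond orders are of Wiberg's kind, in the IAO basis.

Now walk along the path and watch two distances, the one from C5 to N1 and the one from C5 to C8. The calculation finds that at 26% of the stretch of the path in which the bonds change the electronic energy at B3LYP-D3(BJ)/def2-SVP in the gas phase is 40.8 kcal/mol above the minimum at the reactant end of the path, with C5-C8 at 2.33 Å (bond order 0.04), N1-C5 at 1.89 Å (0.61).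

Which of the two bonds sets the sequence? According to the calculation, along the path N1-C5 changes before C5-C8.

Next look for the top of the profile. In the calculation the transition state comes at 64% of the stretch of the path in which the bonds change. How high is it there? The calculation gives a barrier of 64.4 kcal/mol in electronic energy above the minimum at the reactant end of the path at B3LYP-D3(BJ)/def2-SVP in the gas phase. On the same geometries a second method gives a barrier of 66.6 kcal/mol in electronic energy above the minimum at the reactant end of the path at ωB97M-V/def2-TZVP//B3LYP-D3(BJ)/def2-SVP in the gas phase.

What remains is the product end of the stretch. The things to check there are whether C5 has let go of N1, how close C5 has come to C8, and where the energy stands. The calculation finds that at 100% of the stretch of the path in which the bonds change the electronic energy at B3LYP-D3(BJ)/def2-SVP in the gas phase is 45.1 kcal/mol above the minimum at the reactant end of the path, with C5-C8 at 1.62 Å (bond order 0.78), N1-C5 at 2.55 Å (0.03).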